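Start with what you can read off the drawing: `c1ccc(S[C:9]([CH:8]=[CH2:1])=[CH2:4])cc1.FC(F)[CH:7]=[O:6]>>FC(F)[C@H:7]1[CH2:4][C:9](Sc2ccccc2)=[CH:8][CH2:1][O:6]1`. On the left stands a chain of four carbons, C1, C8, C9 and C4, with methylene groups at its two ends, C1 and C4. A phenylthio group sits on C9, right next to C4. The other molecule is an aldehyde: C7 carries the oxygen O6, one hydrogen and a difluoromethyl group. The step drawn here, read from left to right, is a hetero-Diels-Alder reaction of a diene with a heterodienophile.

Which bonds change? C4-C7 forms and C1-O6 forms. C7-O6 drops to a single bond, C4-C9 drops to a single bond, C8-C1 drops to a single bond, and C9-C8 rises to a double bond. And what do you get? You get a six-membered ring of O6, C1, C8, C9, C4 and C7, with the phenylthio group still on C9 and the difluoromethyl group on C7.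

What might you say from the structures alone? The forecaster reasoned that the sulfur group would raise the diene's filled orbital. It expected the difluoromethyl group to lower the carbonyl's empty orbital strongly. The forecaster thought the pairing would be well matched. The forecaster expected a climb a little above that of a well-matched all-carbon case, because the new carbon-oxygen bond should be weaker and the carbonyl pi bond should be comparatively strong.

And the far side of the step? The forecaster argued that a carbon-carbon and a carbon-oxygen pi bond would be exchanged for a carbon-carbon and a carbon-oxygen sigma bond. It expected less energy back than from an all-carbon case, because the carbonyl pi bond should be strong. The forecaster judged that the cyclic ether with its conjugated vinyl sulfide would lie clearly downhill.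

So how high is the climb? Here the level is ωB97M-V/def2-TZVP//B3LYP-D3(BJ)/def2-SVP in the gas phase, energies are told in electronic energy and a barrier is measured from the separated molecules, save where something else is named. The calculation finds a 15.4 kcal/mol barrier in electronic energy above the separated molecules at ωB97M-V/def2-TZVP//B3LYP-D3(BJ)/def2-SVP in the gas phase. The blind forecast of 16.0 kcal/mol for the barrier in electronic energy above the separated molecules at ωB97M-V/def2-TZVP//B3LYP-D3(BJ)/def2-SVP in the gas phase was 0.6 kcal/mol too high, which counts as a hit.

Does that number stay put when you change the method? Keep the geometries and look across the levels: with the saddle point and the minima on both sides kept as optimised at B3LYP-D3(BJ)/def2-SVP, the barrier in electronic energy above the separated molecules in the gas phase comes to 9.0 kcal/mol at B3LYP-D3(BJ)/def2-SVP, 11.9 kcal/mol at M06-2X/6-31G(d), 15.7 kcal/mol at M06-2X/def2-TZVP, 10.0 kcal/mol at PBE0-D3(BJ)/def2-TZVP and 15.4 kcal/mol at ωB97M-V/def2-TZVP. Now set each against the level that made the geometries. Start with one shift: from B3LYP-D3(BJ)/def2-SVP to M06-2X/6-31G(d)//B3LYP-D3(BJ)/def2-SVP the barrier, counted from the separated molecules, rises by 2.9 kcal/mol; both barriers are in electronic energy in the gas phase. Next, from B3LYP-D3(BJ)/def2-SVP to M06-2X/def2-TZVP//B3LYP-D3(BJ)/def2-SVP the barrier, counted from the separated molecules, rises by 6.7 kcal/mol; both barriers are in electronic energy in the gas phase. And for the third, from B3LYP-D3(BJ)/def2-SVP to PBE0-D3(BJ)/def2-TZVP//B3LYP-D3(BJ)/def2-SVP the barrier, counted from the separated molecules, moves by 1.0 kcal/mol: the two values count as about the same; both barriers are in electronic energy in the gas phase.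

What about the medium? With one solvent, at B3LYP-D3(BJ)/def2-SVP, in electronic energy, a conductor-like polarizable continuum model of acetonitrile in place of the gas phase moves the barrier, counted from the separated molecules, by 0.4 kcal/mol: the two values count as about the same, and at B3LYP-D3(BJ)/def2-SVP, in electronic energy, the SMD (solvation model based on density) continuum model of acetonitrile in place of the gas phase moves the barrier, counted from the separated molecules, by 0.5 kcal/mol: the two values count as about the same. With the other solvent, at B3LYP-D3(BJ)/def2-SVP, in electronic energy, a conductor-like polarizable continuum model of toluene in place of the gas phase moves the barrier, counted from the separated molecules, by 0.2 kcal/mol: the two values count as about the same, and at B3LYP-D3(BJ)/def2-SVP, in electronic energy, the SMD (solvation model based on density) continuum model of toluene in place of the gas phase moves the barrier, counted from the separated molecules, by 0.5 kcal/mol: the two values count as about the same.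

Where does the step lead? The path closes with a reaction energy that comes to -29.6 kcal/mol in electronic energy between the minima at the two ends of the path at ωB97M-V/def2-TZVP//B3LYP-D3(BJ)/def2-SVP in the gas phase. The geometry's own level has a reaction energy that comes to -27.8 kcal/mol in electronic energy between the minima at the two ends of the path at B3LYP-D3(BJ)/def2-SVP in the gas phase. Next comes a reaction energy that comes to -35.7 kcal/mol in electronic energy between the separate, relaxed molecules of the two sides at ωB97M-V/def2-TZVP//B3LYP-D3(BJ)/def2-SVP in the gas phase. The blind forecast of -24.0 kcal/mol for the reaction energy in electronic energy between the separate, relaxed molecules of the two sides at ωB97M-V/def2-TZVP//B3LYP-D3(BJ)/def2-SVP in the gas phase was 11.7 kcal/mol too high.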